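Start with the drawn reactant, `CO[C:7]([O:9][CH2:2][C:6](Br)=[CH2:3])=[CH2:8]`. C7 carries a methoxy group, the terminal methylene C8 and the oxygen O9. O9 is bonded to the methylene C2, C2 is bonded to C6, and C6 bears a bromine atom and the terminal methylene C3.

What has to change to reach `CO[C:7](=[O:9])[CH2:8][CH2:3][C:6](Br)=[CH2:2]`? C8-C3 forms and O9-C2 breaks. C7-O9 rises to a double bond, and C2-C6 rises to a double bond. C8-C7 drops to a single bond, and C6-C3 drops to a single bond. The bromine stays on C6 and the methoxy group stays on C7, so the product is a methyl ester with a bromoalkene at the other end of the chain.

What shape does the saddle point take? There the reacting atoms C8, C7, O9, C2, C6 and C3 form a ring of six atoms, a chair. This saddle point and the minima on both sides of it were optimised at B3LYP-D3(BJ)/def2-SVP; the other levels are single points on those geometries.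

How are the energies counted? Throughout, the level is B3LYP-D3(BJ)/def2-SVP in the gas phase and the energies are given in electronic energy, unless something else is named; a barrier is counted from the reactant at its lowest located minimum.

What does going to the other double-zeta basis set do to the barrier? In the calculation, set against B3LYP-D3(BJ)/def2-SVP, B3LYP-D3(BJ)/6-31G(d)//B3LYP-D3(BJ)/def2-SVP lowers the barrier, counted from the reactant at its lowest located minimum, by 2.3 kcal/mol, both in electronic energy in the gas phase.

And what does the triple-zeta basis set do? Here, set against B3LYP-D3(BJ)/def2-SVP, B3LYP-D3(BJ)/def2-TZVP//B3LYP-D3(BJ)/def2-SVP lowers the barrier, counted from the reactant at its lowest located minimum, by 1.1 kcal/mol, both in electronic energy in the gas phase.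

How high, then, is the barrier at each of these levels? Computed side by side, on the geometries optimised at B3LYP-D3(BJ)/def2-SVP, the saddle point's and those of the minima on both sides, the barrier in electronic energy above the reactant at its lowest located minimum in the gas phase comes to 21.1 kcal/mol at B3LYP-D3(BJ)/def2-SVP, 18.7 kcal/mol at B3LYP-D3(BJ)/6-31G(d) and 19.9 kcal/mol at B3LYP-D3(BJ)/def2-TZVP.

How does the ester stand in energy against the reactant? The geometry's own level gives a reaction energy in electronic energy between the separate, relaxed molecules of the two sides at B3LYP-D3(BJ)/def2-SVP in the gas phase that comes to -36.8 kcal/mol. The second level yields a reaction energy in electronic energy between the separate, relaxed molecules of the two sides at B3LYP-D3(BJ)/6-31G(d)//B3LYP-D3(BJ)/def2-SVP in the gas phase that comes to -38.0 kcal/mol. The third level has a reaction energy in electronic energy between the separate, relaxed molecules of the two sides at B3LYP-D3(BJ)/def2-TZVP//B3LYP-D3(BJ)/def2-SVP in the gas phase that comes to -36.7 kcal/mol.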